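Nitro on one alkene carbon, methyl on the other, and a trifluoroacetyl group on the negatively charged nitrogen: these are the groups on or next to the reacting atoms in `C[N+:7](=[CH2:4])[N-:8]C(=O)C(F)(F)F.C/[CH:3]=[CH:2]\[N+](=O)[O-]>>C[N:7]1[CH2:4][C@@H:3](C)[C@@H:2]([N+](=O)[O-])[N:8]1C(=O)C(F)(F)F`. The step drawn here, read from left to right, is a 1,3-dipolar cycloaddition of an azomethine imine to an alkene. In `[CH2:4]=[N+:7](C)[N-:8]C(=O)C(F)(F)F`, a methylene end, C4, is double-bonded to N7, which carries a methyl group and the formal positive charge. N8, bonded to N7, carries the formal negative charge, and the carbonyl carbon of the trifluoroacetyl group is attached straight to it. The other molecule, `C/[CH:3]=[CH:2]\[N+](=O)[O-]`, has a cis double bond as drawn between C3 and C2: C3 bears the methyl group and one hydrogen, C2 the nitro group and one hydrogen. The product `C[C@@H:3]1[CH2:4][N:7](C)[N:8](C(=O)C(F)(F)F)[C@@H:2]1[N+](=O)[O-]` is a single molecule with a saturated five-membered ring of three carbons and two nitrogens. Two bonds form. C4-C3 joins the methylene end to the methyl-bearing alkene carbon, and N8-C2 joins the negatively charged nitrogen to the nitro-bearing carbon. No bond is lost outright: C4-N7 drops to a single bond, and C3-C2 drops to a single bond. N7 and N8 are both neutral in the product. C3 and C2 are stereocentres there, each drawn with a defined configuration. The class is one in which two molecules become one; the level is B3LYP-D3(BJ)/def2-SVP in the gas phase, for geometries and harmonic frequencies too; both reaction energies are differences between the separate, relaxed molecules of the two sides, product side less reactant side. The correction of this step is +4.6 kcal/mol: its reaction energy is -45.2 kcal/mol in electronic energy and -40.6 kcal/mol with zero-point energy. Every vibration keeps some energy even at absolute zero, its zero-point energy; where two molecules join, part of their translation and rotation turns into new vibrations, which add to the product side's zero-point energy. Class aside, over 22,029 computed steps in which two molecules become one, none larger than 28 non-hydrogen atoms, the middle one of the corrections is +4.5 kcal/mol; four in five stay between +3.4 kcal/mol and +5.6 kcal/mol; a step of an unknown class can go by this: add 4.5 kcal/mol to its electronic reaction energy, give or take 1.1 kcal/mol. That margin comes from the classes counted, most of them cycloadditions, and holds less often outside them. In this one class 238 steps are counted: median correction +4.7 kcal/mol, four fifths of them between +4.3 kcal/mol and +5.1 kcal/mol; this step's own correction lies inside that range. With the class known, add 4.7 kcal/mol to a further step's electronic reaction energy to get the one with zero-point energy, with a margin of 0.4 kcal/mol (how far that range reaches from its median); what the margin covers is the correction's spread, not the error of a reaction energy. This step by the coarser rule: -40.7 kcal/mol, against -40.6 kcal/mol from the calculation, a gap of 0.1 kcal/mol, inside that rule's margin of 1.1 kcal/mol. With the class's median instead, -45.2 kcal/mol plus 4.7 kcal/mol makes -40.5 kcal/mol, 0.1 kcal/mol away from the computed -40.6 kcal/mol, inside the class's margin of 0.4 kcal/mol; the two estimates are equally close.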